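What happens to the atoms of this molecule, and what barrier does the step carry?

Start with the groups drawn on the reacting atoms in `CC(C)(C)[C:9](=[CH2:7])[CH-:8][N+:6]#[C:3]C>>CC(C)(C)[C:9]1=[CH:8][N:6]=[C:3](C)[CH2:7]1`: a tert-butyl group sits on C9 and a methyl group sits on C3. As drawn, from left to right, this step is a 1,5-electrocyclisation of a C-vinyl nitrile ylide.

Now walk along the reactant atom by atom. C7 is a methylene end with two hydrogens, joined by a double bond to C9. C9 carries the tert-butyl group and no hydrogen, and a single bond runs from it to C8. C8 bears one hydrogen and the negative formal charge, and it is bonded to N6. N6 bears the positive formal charge and is joined by a triple bond to C3, and C3 carries the methyl group as its one substituent. The drawing is thus a row of five atoms, C7, C9, C8, N6 and C3, with the methylene end at one terminus and the methyl-bearing carbon at the other. Those two termini are the atoms that meet.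

Here are the changes. C3-C7 forms, a new bond between the two termini. C9-C7 drops to a single bond. C8-C9 rises to a double bond. C3-N6, drawn as a triple bond in the reactant, is a double bond in the product.

What is new in the product, `C[C:3]1=[N:6][CH:8]=[C:9](C(C)(C)C)[CH2:7]1`, is a five-membered ring with one nitrogen and two double bonds, and it carries no formal charges. C7 now stands in the ring as a methylene between C3 and C9, C3 still bears its methyl group, and C9 still bears its tert-butyl group.

The geometries come from B3LYP-D3(BJ)/def2-SVP; the barriers, electronic energies in the gas phase, count from the reactant at its lowest located minimum. This step's barrier is 13.8 kcal/mol at B3LYP/def2-SVP and 12.6 kcal/mol at B3LYP-D3(BJ)/def2-SVP: it moves by -1.2 kcal/mol. The 66 steps of its class computed alike show -0.8 kcal/mol in the median for that change, eight of ten between -1.5 kcal/mol and -0.2 kcal/mol: this step lies inside that span. Add the class's median to a barrier at B3LYP/def2-SVP: in eight of ten or more of these steps the sum lay within 0.7 kcal/mol of the barrier at B3LYP-D3(BJ)/def2-SVP; on a next step of the class allow for as much. For this step too the sum came within the allowance: 13.0 kcal/mol, 0.4 kcal/mol from its barrier at B3LYP-D3(BJ)/def2-SVP; without the median added the miss is 1.2 kcal/mol; this step is one of the 66 steps counted.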